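`FC(F)(F)/[CH:9]=[CH:5]/[CH:6]=[CH2:1].C[C:7](C=O)=[CH2:4]`

A trifluoromethyl group sits on C9, one end of the chain C9, C5, C6, C1 in `[CH2:1]=[CH:6]/[CH:5]=[CH:9]/C(F)(F)F`, and C1 at the other end is a methylene end. In `[CH2:4]=[C:7](C)C=O`, C7 carries a methyl group and a formyl group, and C4 is a methylene end. The step as drawn is `FC(F)(F)/[CH:9]=[CH:5]/[CH:6]=[CH2:1].C[C:7](C=O)=[CH2:4]>>C[C@@:7]1(C=O)[C@@H:9](C(F)(F)F)[CH:5]=[CH:6][CH2:1][CH2:4]1`. The step drawn here, read from left to right, is a Diels-Alder reaction. C1-C4 and C9-C7 form, C6-C5 rises to a double bond, and C1-C6, C5-C9 and C4-C7 each drop to a single bond. The product `C[C@]1(C=O)CCC=C[C@@H]1C(F)(F)F` has a ring of six carbons. The transition state has a ring of six reacting atoms, and it is exo, with formyl as the reference group, and s-cis.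

From the structures one would expect both partners to pull electron density, the diene through its trifluoromethyl group and the dienophile through its aldehyde. The frontier orbitals should then match poorly. Forming C9-C7 between the carbon with the trifluoromethyl group and the carbon with methyl and formyl should raise the barrier further. The forecaster reasoned that trading two pi bonds for two sigma bonds would be strongly exothermic. Some of that energy should be lost to the quaternary centre beside the carbon with the trifluoromethyl group.

How high is the climb? Energies are given in electronic energy at ωB97M-V/def2-TZVP//B3LYP-D3(BJ)/def2-SVP in the gas phase and a barrier is counted from the separated molecules, unless something else is named. The calculation finds a barrier of 20.3 kcal/mol at ωB97M-V/def2-TZVP//B3LYP-D3(BJ)/def2-SVP in the gas phase, in electronic energy, above the separated molecules. The blind forecast of 28.0 kcal/mol for the barrier in electronic energy above the separated molecules at ωB97M-V/def2-TZVP//B3LYP-D3(BJ)/def2-SVP in the gas phase came out 7.7 kcal/mol too high. Next in line stands a barrier of 22.2 kcal/mol at ωB97M-V/def2-TZVP//B3LYP-D3(BJ)/def2-SVP in the gas phase, in electronic energy with zero-point energy, above the separated molecules. Enthalpy comes in with a barrier of 21.3 kcal/mol at ωB97M-V/def2-TZVP//B3LYP-D3(BJ)/def2-SVP in the gas phase, in enthalpy, above the separated molecules. Free energy brings a barrier of 35.3 kcal/mol at ωB97M-V/def2-TZVP//B3LYP-D3(BJ)/def2-SVP in the gas phase, in free energy (harmonic, 1 atm), above the separated molecules. Treating the low modes after Grimme gives a barrier of 36.2 kcal/mol at ωB97M-V/def2-TZVP//B3LYP-D3(BJ)/def2-SVP in the gas phase, in free energy (low modes after Grimme, 1 atm), above the separated molecules. The standard state of a free energy for dissolved species is the fixed reference concentration at which each species is counted. The harmonic treatment on that footing gives a barrier of 33.4 kcal/mol at ωB97M-V/def2-TZVP//B3LYP-D3(BJ)/def2-SVP in the gas phase, in free energy (harmonic, 1 M), above the separated molecules. The Grimme treatment on the same footing gives a barrier of 34.3 kcal/mol at ωB97M-V/def2-TZVP//B3LYP-D3(BJ)/def2-SVP in the gas phase, in free energy (low modes after Grimme, 1 M), above the separated molecules.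

The complex of the two partners offers a second starting point for the count. That choice gives a barrier of 20.8 kcal/mol at ωB97M-V/def2-TZVP//B3LYP-D3(BJ)/def2-SVP in the gas phase, in electronic energy, above the complex of the two partners. In free energy it gives a barrier of 24.4 kcal/mol at ωB97M-V/def2-TZVP//B3LYP-D3(BJ)/def2-SVP in the gas phase, in free energy (harmonic, 1 atm), above the complex of the two partners.

The path ends with a -37.5 kcal/mol reaction energy at ωB97M-V/def2-TZVP//B3LYP-D3(BJ)/def2-SVP in the gas phase, in electronic energy, between the minima at the two ends of the path. The same minima give a -33.4 kcal/mol reaction energy at B3LYP-D3(BJ)/def2-SVP in the gas phase, in electronic energy, between the minima at the two ends of the path. The separate molecules give a -42.5 kcal/mol reaction energy at ωB97M-V/def2-TZVP//B3LYP-D3(BJ)/def2-SVP in the gas phase, in electronic energy, between the separate, relaxed molecules of the two sides. The blind forecast of -35.0 kcal/mol for the reaction energy in electronic energy between the separate, relaxed molecules of the two sides at ωB97M-V/def2-TZVP//B3LYP-D3(BJ)/def2-SVP in the gas phase came out 7.5 kcal/mol too high.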